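How high is the barrier to this ring closure? The answer starts from the drawing: `[Au+:5]<-1(<-[C:3](C)#[C:2]1c1c(nc(nc1)Nc1cc(c(cc1)Cl)OCC=C(C)C)[NH2:1])<-[C:4]1N(C=CN1c1c(C)cc(cc1C)C)c1c(cc(C)cc1C)C>>[Au:5]([C:2]1c2cnc(Nc3ccc(Cl)c(c3)OCC=C(C)C)nc2[NH2+:1][C:3]=1C)<-[C:4]1N(c2c(C)cc(cc2C)C)C=CN1c1c(C)cc(C)cc1C`

What happens here is the closure of a five-membered ring by a neighbouring heteroatom on a gold-bound alkyne. In the drawing C3-N1 forms while Au5-C3 breaks. Both geometries and energies were computed with the neural network potential OrbMol v2. The ligands on Au5 at the start include a dimesityl imidazolylidene carbene. The other ligand is the alkyne C2-C3, which Au5 holds side-on through both carbons. C3 carries a methyl group, and C2 is bonded to a pyrimidine ring whose neighbouring ring carbon bears the amino group N1. The complex bears a single positive charge overall, with no counterion.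

The forecaster saw the drawing, the kind of step, the method and a note on the starting form, but no number. The forecaster took the carbene for a strong sigma donor that kept the gold cation soft, which made it only a moderate activator, and judged that its mesityl wings shielded the metal without touching the ring-closing edge. It pictured gold on the alkyne side-on, slipped toward C3 or nearly symmetric, and reasoned that closure required gold to slide onto C2 while C3 became the electrophilic carbon, helped a little by its methyl group at slight steric cost. The forecaster judged N1 a poor nucleophile, its lone pair spread into an electron-poor diazine ring, with little donation returned by the anilino group across that ring. The closure also looked geometrically awkward, for the alkyne had to bend strongly and N1 had to twist out of conjugation, although N1 already sat fairly close to C3, and the forecaster settled on a moderate barrier. The product gained a carbon-nitrogen sigma bond and a strong gold-vinyl bond, but it lost the pi complex and the amine conjugation and held an acidic ammonium beside an electron-poor ring, and with no base present the step seemed about thermoneutral, slightly downhill at best. The forecaster reasoned that a near-neutral step with a weak nucleophile pointed to a fairly late saddle point, with the new bond well advanced and gold largely slipped away from C3.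

The first minimum is the side-on complex, and the second minimum is the ring-closed vinyl gold cation with its ammonium at N1. OrbMol v2 approximates ωB97M-V/def2-TZVPD; a small network trained at that level on similar steps corrected its electronic energies. The electronic energies hold no zero-point energy. The measure is gas-phase electronic energy, from the starting form. The answer to the opening question is a climb of 22.7 kcal/mol to the saddle point. The path began from a single starting conformer. For the barrier the guess came to 18.0 kcal/mol, 4.7 kcal/mol too low. The second minimum sits 4.0 kcal/mol above the first. The forecast of -3.0 kcal/mol for end minus start was 7.0 kcal/mol too low.

The geometry completes the answer. The angle Au5-C2-C3 is 74° in the first minimum, 113° in the transition state and 131° in the second minimum. Au5-C2 passes from 2.23 Å in the first minimum to 2.07 Å in the transition structure and to 2.04 Å in the second minimum. C2-C3 stands at 1.27 Å in the transition state, against 1.23 Å in the first minimum and 1.34 Å in the second minimum. The angle C4-Au5-C2 moves from 172° at the saddle point to 173° in the second minimum. C3-N1 is 2.22 Å in the transition structure and 1.52 Å in the second minimum. The guess of 1.92 Å for C3-N1 at the saddle point turned out 0.30 Å too short. Au5-C3 moves from 2.24 Å through 2.82 Å in the transition state to 3.09 Å. On Au5-C3 in the transition structure the forecaster offered 2.68 Å, which is 0.14 Å too short.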